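Every bond and every stereocentre stays the same on both sides of this step, and one drawing serves for start and end: `Cn1ncc[c:6]1[C@@H:9]1[N:4]([C@@H:8]2c3cc(F)c(S(=O)(=O)Nc4ccncn4)cc3OC[CH2:3]2)[CH2:10][CH2:1][C@H:7]([C:2](F)(F)F)[CH2:5]1`. What happens here is a piperidine ring passing out of its chair. The ring runs from N4 through C10, C1, C7 and C5 to C9 and back to N4. C9 carries a pyrazole through C6, and that pyrazole has a methyl group on the nitrogen beside C6. C7 carries a trifluoromethyl group through C2. C1, C5 and C10 carry hydrogens alone, and the folding part of the molecule has these substituents as its only large attachments apart from the group on N4. That group enters through C8, a ring carbon of a chroman, which also bonds to C3 and whose benzene ring holds a fluorine and a sulfonamide leading on to a pyrimidine. OrbMol v2 (a neural network potential) provided energies and structures. The drawing leaves the shape of the ring open. Which chair is the start, and how do the groups on C9 and C7 lie in it? The chair is the one in which C6 on C9 is equatorial and C2 on C7 is equatorial. What does the ring fold into? A chair lies at the start and a boat-like form at the end. How does the geometry at N4 change along the path? The angle sum at N4 moves from about 345° through 350° at the transition state to about 355°. How far has the ring puckered at the saddle? At the saddle point the ring's puckering amplitude comes to 0.55 Å; it is 0.56 Å in the chair and 0.71 Å in the boat-like form. Does the chroman, hung on N4 by a single bond, stay still while the ring folds? A turn about N4-C8 comes with the motion. The potential approximates ωB97M-V/def2-TZVPD. How far up does the saddle lie, and where does the step end? Barriers start from the starting form, in gas-phase electronic energy. The fold begins with a climb of 11.2 kcal/mol to the saddle point. The barrier rests on one starting conformer. The step ends 7.4 kcal/mol above its start. From there the ring faces a barrier of 3.8 kcal/mol for the way back. This is the first leg of a ring inversion; the way on to the other chair was not computed.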